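The question is how high the barrier of the step `C/[CH:1]=[CH:5]/[CH:6]=[CH2:8].c1coc([CH:9]=[O:7])n1>>C[C@H:1]1[CH:5]=[CH:6][CH2:8][O:7][C@H:9]1c1ncco1` stands, how long its two forming bonds are at the transition state, and where on the path that transition state lies.

The forecaster saw the structures, the bonds that change, the level, the medium and the question, and it saw no number of the calculation. As drawn, from left to right, this step is a hetero-Diels-Alder reaction of a diene with a heterodienophile. Partner A is `[CH2:8]=[CH:6]/[CH:5]=[CH:1]/C`, which bears C1, C5, C6 and C8, and partner B is `[O:7]=[CH:9]c1ncco1`, which bears O7 and C9.

The drawing already gives a good deal. C1 and C8 are the two ends of the diene, C1 bears the methyl group, and C8 is a methylene end. C9 and O7 are the two atoms of the aldehyde group, and C9 also bears the oxazole ring, attached through the ring carbon that lies between nitrogen and oxygen. C1-C9 and C8-O7 are the two bonds that form, so a ring of six atoms closes: C1, C5, C6, C8, O7 and C9. C1-C5, C6-C8 and C9-O7 each drop to a single bond, and C5-C6 rises to a double bond.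

From the structures the forecaster reasoned that the oxazolyl ring on C9 would pull charge from the carbonyl. It thought C9 would be strongly electrophilic and O7 the electron-rich end. It reasoned that the methyl group should push electron density into its end of the diene and that C1 should be the more nucleophilic terminus, which is probably mistaken, as a terminal methyl group usually makes the far end, here C8, the more nucleophilic one. The forecaster concluded that C1-C9 would be considerably further along at the transition state than C8-O7. It pictured a markedly asynchronous structure with C8-O7 clearly the longer of the two forming bonds. For the barrier, the forecaster reasoned that a carbonyl group would be a reluctant dienophile without acid activation. It assumed that the oxazolyl group would only partly offset that reluctance. The forecaster judged that the transition state would be central because the carbon-carbon bond should run ahead of a lagging carbon-oxygen bond and the carbonyl should have lost much of its double-bond character.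

Now the calculation. The saddle point carries a single imaginary frequency of 517i cm-1. There the reacting atoms form a ring of six atoms, and the arrangement is endo. Along the path the bonds change in one stage.

The carbon-carbon contact comes first. The optimised structure has C1-C9 at 2.11 Å at the transition state. The forecast of 2.08 Å for C1-C9 was 0.03 Å too short, which counts as a hit.

On the oxygen side the same structure has C8-O7 at 1.94 Å. The forecast of 2.36 Å for C8-O7 was 0.42 Å too long. The product has C1-C9 at 1.55 Å at the product end of the path and C8-O7 at 1.42 Å.

Lengths alone leave the look of the transition state open, so bond orders come next. The charges are IAO charges and the bond orders are of Wiberg's kind, in the IAO basis, at B3LYP-D3(BJ)/def2-SVP. The forming bonds appear as C1-C9 with a bond order of 0.42 at the transition state and C8-O7 with a bond order of 0.42. The guess that C1-C9 would be considerably further along, with C8-O7 clearly the longer bond, does not hold. Among the bonds drawn double in the reactants, the structure shows C1-C5 with a bond order of 1.38, C6-C8 with a bond order of 1.42 and C9-O7 with a bond order of 1.40. Between the two inner atoms of the diene the structure shows C5-C6 with a bond order of 1.45. The two forming bonds have made 43% of their change in bond order on average. The blind forecast that the transition state would be central holds: the transition state is central.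

Turning to the frontier orbitals of the separate partners, the gap from the HOMO of partner A to the LUMO of partner B at B3LYP-D3(BJ)/def2-SVP, 3.9 eV, is smaller than the gap from the HOMO of partner B to the LUMO of partner A at B3LYP-D3(BJ)/def2-SVP, 6.8 eV. In the structure at the saddle point, partner A has given up 0.26 e of charge at the transition state.

That leaves the energies. What follows is electronic energy at ωB97M-V/def2-TZVP on geometries from B3LYP-D3(BJ)/def2-SVP in the gas phase, with each barrier counted from the separated molecules, wherever nothing else is named. The cost of bending the partners comes first. The electronic distortion energy of partner A at B3LYP-D3(BJ)/def2-SVP in the gas phase, 28.0 kcal/mol, is larger than that of partner B, 12.0 kcal/mol. Against this cost stands an electronic interaction energy of -22.5 kcal/mol between the two distorted partners at the transition state at B3LYP-D3(BJ)/def2-SVP in the gas phase.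

For the step as a whole, the calculation gives a reaction energy of -25.2 kcal/mol in electronic energy between the separate, relaxed molecules of the two sides at ωB97M-V/def2-TZVP//B3LYP-D3(BJ)/def2-SVP in the gas phase.

The first figure for the climb is a 17.4 kcal/mol barrier in electronic energy above the separated molecules at B3LYP-D3(BJ)/def2-SVP in the gas phase.

The answer to the question of height is a 22.4 kcal/mol barrier in electronic energy above the separated molecules at ωB97M-V/def2-TZVP//B3LYP-D3(BJ)/def2-SVP in the gas phase. The blind forecast of 27.0 kcal/mol for the barrier in electronic energy above the separated molecules at ωB97M-V/def2-TZVP//B3LYP-D3(BJ)/def2-SVP in the gas phase was 4.6 kcal/mol too high.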